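The step under discussion is this one: `[Au+:2]<-1(<-[C:4](c2c([NH2:3])nc(cc2)-c2ccc3c(cc[nH]3)c2)#[C:1]1C)<-[P:5](c1ccccc1-c1c(cccc1OC)OC)(C1CCCCC1)C1CCCCC1>>[Au:2]([C:4]1=[C:1](C)[NH2+:3]c2c1ccc(-c1cc3c([nH]cc3)cc1)n2)<-[P:5](c1ccccc1-c1c(cccc1OC)OC)(C1CCCCC1)C1CCCCC1`. As the drawing has it, C1-N3 forms while Au2-C1 breaks. What happens here is the closure of a five-membered ring by a neighbouring heteroatom on a gold-bound alkyne. Arrows in the drawing mark atoms through which ligands lend electrons to the metal, and neighbouring carbons with arrows are held side-on as one unit. Energies and structures come from the neural network potential OrbMol v2. In the drawing the alkyne C4-C1 sits side-on on Au2, and P5 is the other atom on the metal. C1 carries a methyl group, C4 carries a pyridine ring with an indolyl group, and the amino nitrogen N3 stands on the ring carbon next to the one bearing C4. The ligands of Au2 at the start include a dimethoxybiphenylyl dicyclohexylphosphine. The system bears a single positive charge in all, with no counterion.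

The forecaster had the drawing, the kind of step, the method and a note on the starting form, and no number. The forecaster judged that the phosphine, a strong donor that shields the metal, would sit almost unchanged through the step, softening the electrophilicity of the alkyne somewhat and stabilising the vinyl gold product. It expected the side-on alkyne to slip toward C4, leaving Au2 on a single sigma bond to C4 and making C1 the electrophilic carbon, with its methyl group adding mild hindrance and some donation. It reasoned that N3 was a weak nucleophile, its lone pair being delocalised into the pyridine ring in an amidine-like way, and that attack would remove this conjugation and leave a pyramidal ammonium centre with no base to take a proton. The forecaster also judged the closure strained, an endo mode in which N3 had to approach C1 at a poor angle while the rigid arene held the alkyne away. It reasoned that the charge gained little by moving onto nitrogen, and it therefore took the step to be uphill or nearly thermoneutral, with a fairly late saddle point. From these reasons it expected a moderate barrier, a forming bond still clearly longer than a finished one, and a contact between Au2 and C1 well stretched by advanced slippage.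

OrbMol v2 was fitted to ωB97M-V/def2-TZVPD, and a small network taught at that level on like steps corrected the electronic energies. Zero-point energy is left out of the electronic energies. The scale is gas-phase electronic energy, from the first minimum. The closure crosses a 21.7 kcal/mol barrier. The path was followed from one starting conformer. The guess for the barrier, 20.0 kcal/mol, ended up 1.7 kcal/mol too low. End minus start is 0.6 kcal/mol, too little to call one the lower. C1-N3 is 2.25 Å at the saddle and 1.51 Å at the end. The guess of 1.90 Å for C1-N3 in the transition structure turned out 0.35 Å too short. Au2-C1 reads 2.77 Å at the saddle point, against 2.29 Å at the start and 3.07 Å at the end. The guess for Au2-C1 in the transition structure, 2.90 Å, proved 0.13 Å too long. At the start Au2-C4 is 2.31 Å, at the transition state 2.10 Å, at the end 2.06 Å, and the angle Au2-C4-C1 runs from 73° at the start to 109° at the transition state and to 128° at the end. C4-C1 is 1.22 Å at the start, 1.26 Å at the transition state and 1.34 Å at the end. At the start Au2-P5 is 2.30 Å, at the transition state 2.30 Å, at the end 2.31 Å, while the angle P5-Au2-C4 passes from 174° at the transition state to 177° at the end.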